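One partner, `CCC=[C:2]=[O:5]`, has C2 doubly bonded to O5 and doubly bonded to a carbon that carries one hydrogen and an ethyl group. The other partner, `CC[C:6](C)=[C:4]=O`, has C4 doubly bonded to its own oxygen and to C6, and C6 bears a methyl group and an ethyl group. The product as drawn, `CC/C=[C:2]1\[O:5][C:4](=O)[C@@:6]1(C)CC`, contains a four-membered ring. Its ring atoms are C2, O5, C4 and C6. On this ring, C2 carries the exocyclic double bond to the carbon with the ethyl group, C4 carries a carbonyl oxygen, and C6 carries the methyl and ethyl groups.

As drawn, from left to right, this step is a [2+2] cycloaddition of two ketenes to a 4-alkylidene beta-lactone (the diketene type).

Two bonds form, C6-C2 and C4-O5, and two drop to single bonds, C6-C4 and C2-O5. The new bond C6-C2 joins the carbon with the methyl and ethyl groups in one partner to the oxygen-bearing carbon of the other. The new bond C4-O5 joins the oxygen of that partner to the ketene carbon that carries the alkyl-substituted C6. In the drawn structures, C6 has three neighbours in its partner and four in the product. The oxygen on C4 stays outside the ring.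

Three things are open. Where on the path does the transition state lie? How high is the barrier? Do the two new bonds change together or one after the other?

By bond order is meant the Wiberg bond order in the IAO basis. What follows is electronic energy at B3LYP-D3(BJ)/def2-SVP in the gas phase wherever nothing else is named, with each barrier counted from the complex of the two partners.

The atoms to watch are the two pairs that end up bonded, C6 with C2 and C4 with O5. 2% into the stretch of the path in which the bonds change, the electronic energy at B3LYP-D3(BJ)/def2-SVP in the gas phase stands at 8.4 kcal/mol above the complex of the two partners; C6-C2 is 2.47 Å long (bond order 0.09), C4-O5 is 2.84 Å long (0.02).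

The next place to look is the top of the energy profile. The transition state lies at 46% of the stretch of the path in which the bonds change. In the calculation, judged by how far the bond changes have come, the transition state is central.

The climb to that saddle point comes out as a barrier of 20.0 kcal/mol in electronic energy above the complex of the two partners at B3LYP-D3(BJ)/def2-SVP in the gas phase. Right beside it stands a barrier of 19.7 kcal/mol in electronic energy above the complex of the two partners at ωB97M-V/def2-TZVP//B3LYP-D3(BJ)/def2-SVP in the gas phase.

What do the two new bonds look like at the top? 46% into the stretch of the path in which the bonds change, the electronic energy at B3LYP-D3(BJ)/def2-SVP in the gas phase stands at 20.0 kcal/mol above the complex of the two partners; C6-C2 is 1.68 Å long (bond order 0.68), C4-O5 is 2.44 Å long (0.12). Compared at this point, at the transition state, C4-O5 is less advanced than C6-C2.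

And over the whole stretch, do the two bonds run in order? Along the path C4-O5 lags behind C6-C2. C6-C2 reaches half of its change at 35% of the stretch of the path in which the bonds change, and C4-O5 reaches half of its change at 72% of that stretch. As for the profile, the path runs in one stage.

The same two pairs of atoms can be read once more close to the end of the stretch. 98% into the stretch of the path in which the bonds change, the electronic energy at B3LYP-D3(BJ)/def2-SVP in the gas phase stands at 10.8 kcal/mol below the complex of the two partners; C6-C2 is 1.51 Å long (bond order 0.95), C4-O5 is 1.44 Å long (0.91). At 98% of that stretch the path is not yet at its end: the energy there lies 18.2 kcal/mol above the minimum at the product end of the path. The step as a whole has a reaction energy of -29.0 kcal/mol in electronic energy between the minima at the two ends of the path at B3LYP-D3(BJ)/def2-SVP in the gas phase.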